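The forecaster thought at once of a chain being pinched into a small ring. What can be read from the drawings before any reasoning starts? The reactant `CO/[CH:5]=[CH:4]/[N:3]=[CH2:9]` is an open chain in which C5 bears the methoxy group and is doubly bonded to C4, C4 is joined to N3, and N3 is doubly bonded to the methylene carbon C9. The product `CO[C@@H:5]1[N+:3](=[CH2:9])[CH-:4]1` is a ring of three atoms, drawn with a positive formal charge on N3 and a negative one on C4. C5-N3 forms, and C5-C4 drops to a single bond.

The forecaster reasoned that closing such a ring would cost the chain its conjugation. It reasoned that a double bond would be given up with no new one made in return. The forecaster argued that charges would be separated onto neighbouring atoms where there had been none, and that the gas phase would offer nothing to steady them. Help from the methoxy group was thought to be limited, since the forecaster judged the neutral imine nitrogen a poor partner for attack by C5. The forecaster also expected the methoxy group to turn out of conjugation as C5 pyramidalised, at a further cost. From all this it expected a product lying high above the reactant and a correspondingly high barrier. The forecaster concluded that the saddle point should therefore look like the product, with the ring close to made and the new bond somewhat stretched beyond an ordinary single bond between carbon and nitrogen.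

What has to be known to begin with? How close C5 and N3 have come. The optimised saddle point, where the reacting atoms form a ring of three atoms, has a C5-N3 distance of 1.71 Å at the transition state, and the forecast of 1.80 Å for C5-N3 came out 0.09 Å too long, which counts as a hit. For scale, the ring once closed shows a C5-N3 distance of 1.49 Å at the product end of the path.

A distance alone does not say how much bond there is, and that needs a definition: the bond orders are of Wiberg's kind, in the IAO basis and the charges are IAO charges, at B3LYP-D3(BJ)/def2-SVP. By that count the saddle point has C5-N3 with a bond order of 0.60 at the transition state and C5-C4 with a bond order of 1.14, and C5-N3 has covered 71% of the way to its product bond order. How many stages does the change take? Along the path the bonds change in one stage. On where the saddle point lies along the path, the blind forecast that the transition state would be late holds: this is a late transition state.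

How high is the climb, and on what footing is it counted? Here the level is ωB97M-V/def2-TZVP//B3LYP-D3(BJ)/def2-SVP in the gas phase and the energies are given in electronic energy, unless something else is named; a barrier is counted from the minimum at the reactant end of the path. The two ends of the path are separated by a reaction energy of 55.0 kcal/mol in electronic energy between the minima at the two ends of the path at ωB97M-V/def2-TZVP//B3LYP-D3(BJ)/def2-SVP in the gas phase. Does the height depend on the functional? Keeping the structures of the saddle point and of the minima on both sides as B3LYP-D3(BJ)/def2-SVP gave them, the barrier in electronic energy above the minimum at the reactant end of the path in the gas phase is 56.4 kcal/mol at B3LYP-D3(BJ)/def2-SVP, 57.3 kcal/mol at M06-2X/def2-TZVP and 58.5 kcal/mol at ωB97M-V/def2-TZVP. Against the final figure, the blind forecast of 52.0 kcal/mol for the barrier in electronic energy above the minimum at the reactant end of the path at ωB97M-V/def2-TZVP//B3LYP-D3(BJ)/def2-SVP in the gas phase came out 6.5 kcal/mol too low.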